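A: Take this structure. `[cH:8]1ccc[c:7]([Cl:3])[c:6]1-[c:4]1[c:9]2c(N(C(=O)N[CH2:5]2)c2c(Cl)cccc2Cl)nc([n:1]1)N(C)C`

B: Start at the dimethylamino group on the pyrimidine ring. Past the ring nitrogen lies the fusion to a urea ring, whose nitrogen bears a dichlorophenyl ring and whose methylene, holding H5, sits on C9. Beside C9 stands C4, and there we reach the moving part, C6-C4, which carries the chlorophenyl ring.

A: What motion is this?

B: What happens here is a rotation about the bond between two aromatic rings, through the flat form.

A: What flanks that axis?

B: Of the four atoms beside the axis, C9 belongs to a fused ring, N1 is bare, C7 bears a chlorine and C8 bears a hydrogen. In the flat form C7 lines up with N1, and C8 with C9.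

A: Where do the numbers come from?

B: Behind the energies and structures stands OrbMol v2, a neural network potential.

A: The forecaster, given only the drawing and the motion, judged this the gentler of the available passages, as it kept the chlorine from pressing against the methylene. A cost was still seen on each edge: the chlorine and the nitrogen lone pair repelled each other, and the hydrogen on C8 ran into the methylene, if a little less hard with that group tied back in its ring. Splaying of the bond angles was thought to relieve part of this, and regained conjugation between the rings a little more. Adding both edges to the relaxation lost from the twisted minimum gave the forecaster a moderate barrier. At the start, the forecaster reasoned, the chlorine and the methylene pushed the rings well out of plane, while the open nitrogen side let the twist stop short of perpendicular and kept some conjugation.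

B: Now the calculation. At the outset the angle between the two ring planes is about 75°, at the top 5°, at the finish about 75°. For the twist at the start the guess came to 61°, about 14° too narrow.

A: And the energy?

B: The measure is gas-phase electronic energy, from the starting minimum. The path takes a climb of 14.2 kcal/mol to the saddle point. The path was traced from a single starting conformer. The guess for the barrier, 8.5 kcal/mol, was 5.7 kcal/mol too low.

A: What does the geometry at the top look like?

B: At the top, where C7 meets N1, Cl3···N1 is down to 2.82 Å. On the edge where C8 faces C9, the closest contact at the top is H8···H5 at 1.81 Å. At the top the torsion angle C7-C6-C4-C9 comes to -174°. At the outset C6-C4 is 1.49 Å, at the top 1.51 Å, at the finish 1.49 Å. The angle C8-C6-C4 passes from 120° at the outset to 121° at the top and to 120° at the finish.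

A: What was the model trained on?

B: The potential was built to copy ωB97M-V with def2-TZVPD.

A: How do the two ends compare?

B: The end minus the start is 0.0 kcal/mol, too little to call one the lower.

A: And the other passage?

B: The passage with C7 facing C9 was not computed.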